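Start at the reactant end of the path, where no bond has started to change: `C[c:6]1[n:4][s:2][c:1](=O)[o:5]1>>C[C:6]#[N+:4][S-:2].O=[C:1]=[O:5]`. As drawn, from left to right, this step is a loss of carbon dioxide from a 1,3,4-oxathiazol-2-one to a nitrile sulfide.

Notes to self, reading the left side. The reactant `C[c:6]1[n:4][s:2][c:1](=O)[o:5]1` is one neutral molecule, a five-membered ring of two carbons, one sulfur, one nitrogen and one oxygen. Walking round the ring by label: C1 is bonded to S2, S2 to N4, N4 to C6, C6 to O5, and O5 back to C1. C1 is the carbonyl carbon. It carries an oxygen outside the ring through a double bond, and its ring neighbours are S2 and O5. C6 carries the methyl group, and its ring neighbours are N4 and O5. So the one alkyl group of the molecule stands directly on a reacting atom. N4, S2 and O5 carry no substituent. All three hydrogens are on the methyl group, and no ring atom bears one.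

Now the right side, which holds two molecules. `C[C:6]#[N+:4][S-:2]` is the nitrile sulfide: an open chain that runs methyl carbon, C6, N4, S2, with a formal positive charge on N4 and a formal negative charge on S2. `O=[C:1]=[O:5]` is carbon dioxide, with C1 in the middle, O5 on one side and the old carbonyl oxygen on the other.

Reading across, two bonds break and none forms. C6-O5 breaks. S2-C1 breaks. These two cuts split the ring into a fragment of three ring atoms, C6, N4 and S2, and a fragment of two, C1 and O5. C6-N4 rises to a triple bond, as drawn on the right. C1-O5 rises to a double bond, so C1 ends with two double bonds to oxygen. The nitrogen-sulfur bond stays in place, the methyl group stays on C6, and the carbonyl oxygen stays on C1. No hydrogen moves. S2 ends bonded to N4 alone, O5 ends bonded to C1 alone, and C6 ends bonded to the methyl carbon and N4.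

A bond's progress is the share made of its change in Wiberg bond order from end to end of the path; the energies, electronic, in the gas phase, at B3LYP-D3(BJ)/def2-SVP, count from the minimum at the reactant end of the path. 33.5 kcal/mol up to the saddle point, +9.7 kcal/mol from end to end of the path. The saddle point in numbers: C6-O5 2.04 Å (bond order 0.26) and S2-C1 2.22 Å (bond order 0.51). On the mean the two breaking bonds have come 63% of their way at the saddle point; the 44 steps of its class computed alike show a median of 62%, eight of ten between 61% and 63%: this step lies at the upper edge of that span. Of these steps the half with a reaction energy of +8.6 kcal/mol or under has its saddle points at a median of 62%, the other half at 62%: in this class the two halves do not part clearly; this step is of the more uphill half. From class to class: of the 87 classes computed alike, the third whose median reaction energies are the most downhill (-107.9 kcal/mol to -31.5 kcal/mol) has its classes' saddle points at a median of 27%, the middle third 39%, the third at the uphill end (-9.5 kcal/mol to +39.7 kcal/mol) 51%; this step's class, at +8.6 kcal/mol, is of the last third; for related steps textbooks know this direction, the more downhill the earlier the saddle point, as the Hammond postulate. Over the steps of this step's class the bond in C6-O5's place is the further along at the saddle point in 100 of every 100, the one in S2-C1's place in 0; in 0 the two are level or no call can be made; in this step C6-O5 is the further along.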